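The bonds to be made and broken, atom by atom, can be read from the labelled reaction: `C/[N+:3]([CH2-:7])=[CH:5]\C#N.CC(=O)[C:2](C)=[CH2:8]>>CC(=O)[C@:2]1(C)[C@H:5](C#N)[N:3](C)[CH2:7][CH2:8]1`. The step drawn here, read from left to right, is a 1,3-dipolar cycloaddition of an azomethine ylide to an alkene.

Two new bonds form, C5-C2 and C7-C8, and each joins a carbon of one molecule to a carbon of the other. C2-C8 drops to a single bond. No pair of atoms bonded in the reactants comes apart.

The ylide, `C/[N+:3]([CH2-:7])=[CH:5]\C#N`, carries three reacting atoms in a row: C7, N3 and C5. N3 holds the formal positive charge, a methyl group, a double bond to C5 and a single bond to C7. C7 is a methylene end with the formal negative charge. C5 bears one hydrogen and the cyano group, and across the double bond as drawn that cyano group stands cis to the methyl group on N3.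

The alkene, `CC(=O)[C:2](C)=[CH2:8]`, is a ketone whose carbon-carbon double bond stands next to the carbonyl group. C2 bears a methyl group and the acetyl group, and C8 is a methylene end with two hydrogens. The new bonds therefore pair the two substituted carbons, C5 and C2, and the two methylene ends, C7 and C8.

The product, `CC(=O)[C@@:2]1(C)[CH2:8][CH2:7][N:3](C)[C@H:5]1C#N`, is a saturated five-membered ring holding one nitrogen. Its formal charges are gone: N3 is a neutral amine nitrogen with three single bonds. C2 is now a quaternary carbon, and C2 and C5 are stereocentres, each drawn with a defined configuration.

On geometries from B3LYP-D3(BJ)/def2-SVP throughout: electronic energies in the gas phase, with barriers from the complex of the two partners. Counted from the separated molecules this step's barrier at B3LYP/def2-SVP is 2.2 kcal/mol: the two first bind to a complex 2.0 kcal/mol below them, and it is from that complex that the climb to the saddle point starts; so the barriers here count from it. Keep basis-set superposition in mind: with a double-zeta basis, partners that sit close use each other's basis functions, so the complex and the saddle point both come out a few kcal/mol too low relative to the separated molecules. The barrier of this step: 4.2 kcal/mol at B3LYP/def2-SVP; 2.4 kcal/mol at B3LYP-D3(BJ)/def2-SVP; the move, -1.8 kcal/mol. Its class, 308 steps computed alike, has a median of -2.1 kcal/mol for that change, with eight of ten from -3.2 kcal/mol to -1.3 kcal/mol: this step lies inside that span. In eight of ten or more of these steps the class's median, added to the barrier at B3LYP/def2-SVP, gave the barrier at B3LYP-D3(BJ)/def2-SVP to within 1.1 kcal/mol: on a next step of the class computed alike allow for that much. For this step too the sum came within the allowance: 2.1 kcal/mol, 0.3 kcal/mol from its barrier at B3LYP-D3(BJ)/def2-SVP; with nothing added the two barriers lie 1.8 kcal/mol apart; this step is itself among the 308 steps counted.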